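The drawing shows who sits where. The dipole `C[N-:2][N+:7]#[C:3]c1ccc(OC)cc1` carries a para-methoxyphenyl group on its carbon end C3 and a methyl group on its nitrogen end N2, and N7 stands between them with no substituent of its own. The partner `[CH:1]#[C:4]Br` is a terminal alkyne in which C4 bears the bromine and C1 bears the one hydrogen. Two bonds form in this step, C3-C1 and N2-C4, and the reacting atoms make up a ring of five atoms at the transition state. The product `COc1ccc(-[c:3]2[cH:1][c:4](Br)[n:2](C)[n:7]2)cc1` is a pyrazole with the aryl group on C3, the methyl group on N2 and the bromine on C4.

From these structures one would expect a barrier typical of a nitrile imine meeting a moderately activated alkyne. The aryl group on C3 would have to twist somewhat at a small cost, and alkynes should be reasonably reactive toward such a dipole. The forecaster reasoned that the step should be strongly exothermic because two pi bonds would be traded for two sigma bonds and a high-energy dipole would become a pyrazole.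

What follows is electronic energy at ωB97M-V/def2-TZVP on geometries from B3LYP-D3(BJ)/def2-SVP in the gas phase wherever nothing else is named, with each barrier counted from the complex of the two partners. For the climb to the saddle point, the calculation gives a 9.2 kcal/mol barrier in electronic energy above the complex of the two partners at ωB97M-V/def2-TZVP//B3LYP-D3(BJ)/def2-SVP in the gas phase. As for the height of that saddle point, the blind forecast of 12.0 kcal/mol for the barrier in electronic energy above the complex of the two partners at ωB97M-V/def2-TZVP//B3LYP-D3(BJ)/def2-SVP in the gas phase was 2.8 kcal/mol too high. The path then runs on to the pyrazole product, and the calculation finds a reaction energy in electronic energy between the minima at the two ends of the path at ωB97M-V/def2-TZVP//B3LYP-D3(BJ)/def2-SVP in the gas phase that comes to -115.4 kcal/mol. The blind forecast of -72.0 kcal/mol for the reaction energy in electronic energy between the minima at the two ends of the path at ωB97M-V/def2-TZVP//B3LYP-D3(BJ)/def2-SVP in the gas phase was 43.4 kcal/mol too high.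

The same geometries can be carried over to other levels of theory without being moved. The barrier in electronic energy above the complex of the two partners in the gas phase, always with the saddle point and the minima on both sides as optimised at B3LYP-D3(BJ)/def2-SVP, comes to 6.9 kcal/mol at B3LYP-D3(BJ)/def2-SVP, 10.5 kcal/mol at M06-2X/def2-TZVP, 9.2 kcal/mol at ωB97X-D/def2-SVP and 9.2 kcal/mol at ωB97M-V/def2-TZVP. Expressed as a shift, set against B3LYP-D3(BJ)/def2-SVP, M06-2X/def2-TZVP//B3LYP-D3(BJ)/def2-SVP raises the barrier, counted from the complex of the two partners, by 3.7 kcal/mol, both in electronic energy in the gas phase. Likewise, set against B3LYP-D3(BJ)/def2-SVP, ωB97X-D/def2-SVP//B3LYP-D3(BJ)/def2-SVP raises the barrier, counted from the complex of the two partners, by 2.3 kcal/mol, both in electronic energy in the gas phase.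

Solvent comes last, with two continuum models for each of two solvents. Going from the gas phase to a conductor-like polarizable continuum model of acetonitrile at B3LYP-D3(BJ)/def2-SVP, in electronic energy, moves the barrier, counted from the complex of the two partners, by 0.4 kcal/mol, which counts as about the same, and going from the gas phase to the SMD (solvation model based on density) continuum model of acetonitrile at B3LYP-D3(BJ)/def2-SVP, in electronic energy, moves the barrier, counted from the complex of the two partners, by 0.2 kcal/mol, which counts as about the same. In the second solvent, going from the gas phase to a conductor-like polarizable continuum model of toluene at B3LYP-D3(BJ)/def2-SVP, in electronic energy, moves the barrier, counted from the complex of the two partners, by 0.2 kcal/mol, which counts as about the same, and going from the gas phase to the SMD (solvation model based on density) continuum model of toluene at B3LYP-D3(BJ)/def2-SVP, in electronic energy, moves the barrier, counted from the complex of the two partners, by 0.2 kcal/mol, which counts as about the same.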